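How high is the barrier of this step, and which number do I quote as the barrier?

Here is the step as drawn: `C[C:4](=[CH2:5])[C:3](Cl)=[CH2:9].FC[CH:7]=[O:1]>>C[C:4]1=[C:3](Cl)[CH2:9][O:1][C@H:7](CF)[CH2:5]1`. C5 and C9 are the methylene ends of the diene, C4 carries a methyl group and C3 carries a chlorine. C7 is the carbonyl carbon of the aldehyde, it carries a fluoromethyl group, and O1 is the carbonyl oxygen. Two bonds form, C5-C7 and C9-O1. C4-C3 rises to a double bond, while C7-O1, C5-C4 and C3-C9 each drop to a single bond. The product is a six-membered ring that holds O1. At the endo transition state, the reacting atoms form a ring of six atoms.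

As drawn, from left to right, this step is a hetero-Diels-Alder reaction of a diene with a heterodienophile.

A forecaster reasoned that the carbonyl pi bond given up was strong and that the aldehyde was a weak partner. The fluoromethyl group on C7 should make that carbon more electrophilic and should cut the barrier somewhat. It expected a slower step than an all-carbon partner would give and a moderately favorable reaction energy.

Before any number comes a convention: unless the sentence names something else, read every energy as electronic energy at ωB97M-V/def2-TZVP on geometries from B3LYP-D3(BJ)/def2-SVP in the gas phase and every barrier as measured from the separated molecules. On that footing, the calculation arrives at a barrier of 21.1 kcal/mol at ωB97M-V/def2-TZVP//B3LYP-D3(BJ)/def2-SVP in the gas phase, in electronic energy, above the separated molecules. The blind forecast of 25.5 kcal/mol for the barrier in electronic energy above the separated molecules at ωB97M-V/def2-TZVP//B3LYP-D3(BJ)/def2-SVP in the gas phase was 4.4 kcal/mol too high.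

Now take the same saddle point through the kinds of energy. The first rung is a barrier of 23.2 kcal/mol at ωB97M-V/def2-TZVP//B3LYP-D3(BJ)/def2-SVP in the gas phase, in electronic energy with zero-point energy, above the separated molecules. The second rung is a barrier of 22.3 kcal/mol at ωB97M-V/def2-TZVP//B3LYP-D3(BJ)/def2-SVP in the gas phase, in enthalpy, above the separated molecules. The quantity that fixes the rate of the step comes next. The third rung is a barrier of 36.8 kcal/mol at ωB97M-V/def2-TZVP//B3LYP-D3(BJ)/def2-SVP in the gas phase, in free energy (harmonic, 1 atm), above the separated molecules. Treating the low modes differently brings a barrier of 36.8 kcal/mol at ωB97M-V/def2-TZVP//B3LYP-D3(BJ)/def2-SVP in the gas phase, in free energy (low modes after Grimme, 1 atm), above the separated molecules. A change of standard state brings a barrier of 34.9 kcal/mol at ωB97M-V/def2-TZVP//B3LYP-D3(BJ)/def2-SVP in the gas phase, in free energy (harmonic, 1 M), above the separated molecules. With both changes, the step has a barrier of 34.9 kcal/mol at ωB97M-V/def2-TZVP//B3LYP-D3(BJ)/def2-SVP in the gas phase, in free energy (low modes after Grimme, 1 M), above the separated molecules.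

Next, hold the structures still and vary the method: level after level on the same structures (the saddle point and the minima on both sides, from B3LYP-D3(BJ)/def2-SVP), the barrier in electronic energy above the separated molecules in the gas phase reads 14.2 kcal/mol at B3LYP-D3(BJ)/def2-SVP, 13.9 kcal/mol at B3LYP-D3(BJ)/6-31G(d), 19.3 kcal/mol at M06-2X/6-311+G(d,p) and 21.1 kcal/mol at ωB97M-V/def2-TZVP. Take the first comparison: set against B3LYP-D3(BJ)/def2-SVP, B3LYP-D3(BJ)/6-31G(d)//B3LYP-D3(BJ)/def2-SVP moves the barrier, counted from the separated molecules, by 0.3 kcal/mol: the two values count as about the same; both barriers are in electronic energy in the gas phase. Beside it stands a second comparison: set against B3LYP-D3(BJ)/def2-SVP, M06-2X/6-311+G(d,p)//B3LYP-D3(BJ)/def2-SVP raises the barrier, counted from the separated molecules, by 5.1 kcal/mol; both barriers are in electronic energy in the gas phase.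

Where does the step lead? The path ends with a reaction energy of -27.8 kcal/mol at ωB97M-V/def2-TZVP//B3LYP-D3(BJ)/def2-SVP in the gas phase, in electronic energy, between the minima at the two ends of the path. The geometry's own method gives a reaction energy of -26.5 kcal/mol at B3LYP-D3(BJ)/def2-SVP in the gas phase, in electronic energy, between the minima at the two ends of the path. The step also has a reaction energy of -32.2 kcal/mol at ωB97M-V/def2-TZVP//B3LYP-D3(BJ)/def2-SVP in the gas phase, in electronic energy, between the separate, relaxed molecules of the two sides. The blind forecast of -19.0 kcal/mol for the reaction energy in electronic energy between the separate, relaxed molecules of the two sides at ωB97M-V/def2-TZVP//B3LYP-D3(BJ)/def2-SVP in the gas phase was 13.2 kcal/mol too high.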